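Of the two new bonds in this step, which has come further at the transition state? The step as drawn is `O=C1CC[N+:2](=[CH2:3])[N-:7]1.FC(F)(F)[N:5]=[CH2:8]>>O=C1CC[N:2]2[CH2:3][N:5](C(F)(F)F)[CH2:8][N:7]12`. As drawn, from left to right, this step is a 1,3-dipolar cycloaddition of an azomethine imine to an imine. Partner A is `[CH2:3]=[N+:2]1CCC(=O)[N-:7]1`, which bears N2, C3 and N7, and partner B is `[CH2:8]=[N:5]C(F)(F)F`, which bears N5 and C8.

The drawing settles what has to change. Two bonds form, C3-N5 and N7-C8. C3-N2 drops to a single bond, and N5-C8 drops to a single bond. N2 carries the formal positive charge and N7 the formal negative one, and N7 is bonded to the carbonyl carbon of the ring. The trifluoromethyl group stands on N5, and C3 and C8 are methylene ends. The drawing leaves the rest open.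

How long are the forming bonds at the transition state, which is exo? The optimised structure has 2.29 Å for C3-N5 and 1.88 Å for N7-C8 at the transition state. Lengths call for a second measure, and here the bond orders are of Wiberg's kind, in the IAO basis, at B3LYP-D3(BJ)/def2-SVP. The same structure has C3-N5 with a bond order of 0.27 at the transition state and N7-C8 with a bond order of 0.53. On the bonds drawn double, it has C3-N2 with a bond order of 1.50 and N5-C8 with a bond order of 1.38.

How far has each forming bond travelled? C3-N5 has made 28% of its change in bond order, and N7-C8 has made 52% of its change in bond order. That gives the answer to the opening question: at the transition state, C3-N5 is less advanced than N7-C8. Where does this put the transition state between the two ends? On average the two forming bonds stand at 40% of their change in bond order at the transition state, and the saddle point is early. Is there an intermediate to look for on the way? The path runs in one stage.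

Now the energy, and a convention for it: energies are given in enthalpy at ωB97M-V/def2-TZVP//B3LYP-D3(BJ)/def2-SVP in the gas phase, unless something else is named, and a barrier is counted from the complex of the two partners. Which pairing of frontier orbitals lies closer? The gap from the HOMO of partner B to the LUMO of partner A at B3LYP-D3(BJ)/def2-SVP, 6.7 eV, is larger than the gap from the HOMO of partner A to the LUMO of partner B at B3LYP-D3(BJ)/def2-SVP, 4.5 eV. What does it cost to bend each partner into shape? In the calculation, the electronic distortion energy of partner A at B3LYP-D3(BJ)/def2-SVP in the gas phase, 10.3 kcal/mol, is smaller than that of partner B, 16.6 kcal/mol. What do the bent partners get back from each other? They meet with an electronic interaction energy of -27.3 kcal/mol between the two distorted partners at the transition state at B3LYP-D3(BJ)/def2-SVP in the gas phase.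

How high is the barrier? The calculation gives a barrier in enthalpy above the complex of the two partners at ωB97M-V/def2-TZVP//B3LYP-D3(BJ)/def2-SVP in the gas phase that comes to 11.3 kcal/mol. Where does the step end? The computed path comes to rest with a -26.7 kcal/mol reaction energy in enthalpy between the minima at the two ends of the path at ωB97M-V/def2-TZVP//B3LYP-D3(BJ)/def2-SVP in the gas phase.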